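Which way round does `CCC#[N+][O-]` add across `CO/C=C/C#N`, and how high is the barrier each way?

Start with the drawings. In `CC[C:6]#[N+:9][O-:3]` the carbon C6 carries the ethyl group and a triple bond to N9. N9 has the formal positive charge and carries O3, the oxygen with the formal negative charge. In `CO/[CH:8]=[CH:7]/C#N` each carbon of the double bond carries one hydrogen and one group: the methoxy group sits on C8 and the cyano group on C7. The two ends C6 and O3 therefore meet a double bond whose carbons differ, and there are two ways to pair them.

On the cyano-bearing carbon at oxygen path, C6-C8 forms and O3-C7 forms, which gives `CC[C:6]1=[N:9][O:3][C@H:7](C#N)[C@H:8]1OC`. On the cyano-bearing carbon at carbon path, C6-C7 forms and O3-C8 forms, which gives `CC[C:6]1=[N:9][O:3][C@H:8](OC)[C@H:7]1C#N`. Each way, two new bonds close a ring of five atoms, made of C6, N9, O3 and the two carbons of the old double bond. Each way, C7-C8 drops to a single bond and C6-N9 drops to a double bond. The products differ in which group ends up on the ring carbon joined to O3.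

What would one expect from the structures alone? Here is how a forecaster would reason who had seen no number. The forecaster reasoned that C6 would be the electrophilic end and O3 the nucleophilic end. The forecaster reasoned that the methoxy group would push electron density onto C7. It reasoned that the cyano group would leave C8 electron-poor. The forecaster argued that electrophilic C6 should bond to nucleophilic C7, and that nucleophilic O3 should bond to electrophilic C8. The other pairing would run against both groups at once. The forecaster expected that the cyano-bearing carbon at carbon path would have the lower barrier, and it guessed the size of the gap as well.

Energies are given in electronic energy at ωB97M-V/def2-TZVP//B3LYP-D3(BJ)/def2-SVP in the gas phase, unless something else is named, and a barrier is counted from the separated molecules. On the order of the two paths, the blind forecast that the cyano-bearing carbon at carbon path would have the lower barrier holds: the barrier in electronic energy above the separated molecules at ωB97M-V/def2-TZVP//B3LYP-D3(BJ)/def2-SVP in the gas phase on the cyano-bearing carbon at oxygen path, 18.9 kcal/mol, is higher than that on the cyano-bearing carbon at carbon path, 11.8 kcal/mol. The blind forecast of 3.5 kcal/mol for the gap by which the cyano-bearing carbon at carbon path would lie below the other, both barriers taken in electronic energy above the separated molecules at ωB97M-V/def2-TZVP//B3LYP-D3(BJ)/def2-SVP in the gas phase, came out 3.6 kcal/mol too small.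

Now go to each transition state and look at the two forming bonds. By bond order is meant the Wiberg bond order in the IAO basis, by charge the IAO charge, at B3LYP-D3(BJ)/def2-SVP. Each time the reacting atoms form a ring of five atoms. Begin with the pairing of C6 with C8: the optimised structure has lengths of 2.04 Å for C6-C8 and 2.32 Å for O3-C7 at the transition state of the cyano-bearing carbon at oxygen path. At the transition state of the cyano-bearing carbon at oxygen path, O3-C7 is less advanced than C6-C8. For the pairing of C6 with C7, the calculation has lengths of 2.19 Å for C6-C7 and 2.25 Å for O3-C8 at the transition state of the cyano-bearing carbon at carbon path. How far along are the two saddle points on the whole? The transition state is early in both paths.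

Now take the two paths as wholes. The cyano-bearing carbon at carbon path is favoured over the cyano-bearing carbon at oxygen path, of the paths computed. Set side by side, the barrier in electronic energy above the separated molecules at ωB97M-V/def2-TZVP//B3LYP-D3(BJ)/def2-SVP in the gas phase of the cyano-bearing carbon at oxygen path lies 7.1 kcal/mol above that of the cyano-bearing carbon at carbon path. A second pair of barriers belongs beside these: the barrier in electronic energy above the separated molecules at B3LYP-D3(BJ)/def2-SVP in the gas phase on the cyano-bearing carbon at oxygen path, 13.6 kcal/mol, is higher than that on the cyano-bearing carbon at carbon path, 7.8 kcal/mol. The two products have their own energies too: the reaction energy in electronic energy between the separate, relaxed molecules of the two sides at ωB97M-V/def2-TZVP//B3LYP-D3(BJ)/def2-SVP in the gas phase on the cyano-bearing carbon at oxygen path, -36.7 kcal/mol, is higher than that on the cyano-bearing carbon at carbon path, -46.4 kcal/mol.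

What tells the two transition states apart? Look at where the charge sits. The carbons of the old double bond carry -0.22 e on C7 at the transition state of the cyano-bearing carbon at oxygen path and 0.08 e on C8. Across the fork, the same two carbons carry -0.26 e on C7 at the transition state of the cyano-bearing carbon at carbon path and 0.15 e on C8. The ethyl-bearing carbon comes next: the charge on C6 at the transition state of the cyano-bearing carbon at carbon path, 0.07 e, is more positive than that at the transition state of the cyano-bearing carbon at oxygen path, 0.03 e. Then the oxygen end: the charge on O3 at the transition state of the cyano-bearing carbon at carbon path, -0.37 e, is more negative than that at the transition state of the cyano-bearing carbon at oxygen path, -0.30 e.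

Does the charge on O3 at the transition state go along with the barrier here?

In this pair the lower barrier in electronic energy above the separated molecules at ωB97M-V/def2-TZVP//B3LYP-D3(BJ)/def2-SVP in the gas phase goes with the more negative charge on O3 at the transition state.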